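Which bonds have to be made and broken in `O[C:2](/N=N\C=[CH2:9])=[O:5]>>O[C:2]1([OH:5])N=NC=[CH:9]1`? C2-C9 has to form, O5-H9 has to form, and C9-H9 has to break, while C2-O5 drops to a single bond. By its class are meant the steps of two public data sets, computed anew, that share its pattern of bonds formed, broken and changed in order between the same elements.

What is the reactant? Read it with me from one end to the other. It is an open chain with a nitrogen-nitrogen double bond at its centre, drawn cis. One nitrogen carries C2, the carbon of a carboxyl group. C2 bears a hydroxyl group, which carries no label and has no bond on the list of changes, and it bears O5 through a double bond. The other nitrogen carries a vinyl group, and C9 is the methylene end of that group. C9 holds two hydrogens, and H9 is one of them. O5 holds no hydrogen at all.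

Where does H9 end up? On O5: it gives up its bond to C9 and takes a new one to O5, in the same step that joins C9 to C2. What do the reacting atoms look like at the saddle point? There C2, C9, H9 and O5 make up a ring of four atoms.

What is new in the product? C2-C9 closes a five-membered ring of C2, the two nitrogens, C9 and the carbon next to C9. C2 now bears two hydroxyl groups, one of them O5 with the former H9 on it, and C9 holds a single hydrogen and keeps its double bond to its carbon neighbour.

Gas phase, electronic energies, barriers from the minimum at the reactant end of the path; the geometries come from B3LYP-D3(BJ)/def2-SVP. At B3LYP/def2-SVP this step's barrier is 61.1 kcal/mol, at B3LYP-D3(BJ)/def2-SVP 60.9 kcal/mol: a move by -0.2 kcal/mol. Eight of ten of the 95 steps of its class computed alike show a move between -1.4 kcal/mol and 0.0 kcal/mol, with a median of -0.5 kcal/mol: this step lies inside that span. A small median move, -0.5 kcal/mol: what counts on a next step of this class computed alike is the allowance, 0.9 kcal/mol around the barrier at B3LYP/def2-SVP with the median added: it held in eight of ten or more of these steps. For this step the sum is 60.6 kcal/mol and the barrier at B3LYP-D3(BJ)/def2-SVP 60.9 kcal/mol: 0.3 kcal/mol apart, within the allowance; taken as it is, the barrier at B3LYP/def2-SVP misses that at B3LYP-D3(BJ)/def2-SVP by 0.2 kcal/mol; this step is one of the 95 steps counted.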